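`CO[C:4](=[CH2:9])[C:3](=[OH+])/[CH:1]=[CH:2]/C`

The bonds to be made and broken all lie among C1, C2, C3, C4 and C9 of `CO[C:4](=[CH2:9])[C:3](=[OH+])/[CH:1]=[CH:2]/C>>CO[C+:4]1[CH2:9][C@@H:2](C)[CH:1]=[C:3]1O`. The step drawn here, read from left to right, is a Nazarov cyclisation. The reactant is a cation, and its reacting atoms form an open chain of five carbons, running C9, C4, C3, C1, C2. C3 stands in the middle of this chain. It carries an oxygen joined by a double bond, and that oxygen bears one hydrogen and the formal positive charge. On one side of C3 lies C4, which carries a methoxy group and is joined by a double bond to C9, a methylene end with two hydrogens. On the other side lies C1, which carries one hydrogen and is joined by a double bond to C2. C2 carries one hydrogen and a methyl group, and the double bond C1-C2 is drawn trans. The bonds from C3 to C4 and to C1 are drawn single in the reactant. One new bond forms in this step: C9-C2 joins the two ends of the chain. C9-C4 drops to a single bond, C1-C2 drops to a single bond, the bond from C3 to its oxygen drops to a single bond, and C3-C1 rises to a double bond. The product holds a new five-membered ring of C4, C9, C2, C1 and C3. In that ring C2 is a stereocentre bearing its hydrogen and methyl group, C3 bears a hydroxyl group, and C4 bears the methoxy group and the formal positive charge. Barriers from the reactant at its lowest located minimum, in electronic energy, in the gas phase, on geometries optimised at B3LYP-D3(BJ)/def2-SVP. From B3LYP-D3(BJ)/def2-SVP to B3LYP-D3(BJ)/def2-TZVP this step's barrier goes from 23.3 kcal/mol to 22.2 kcal/mol: by -1.1 kcal/mol. Eight of ten of the 133 steps of its class computed alike show a move between -1.4 kcal/mol and +0.2 kcal/mol, with a median of -0.4 kcal/mol: this step lies inside that span. The class's median move, -0.4 kcal/mol, is small: what counts on a next step of this class computed alike is the allowance: the barrier at B3LYP-D3(BJ)/def2-SVP with the median added came within 1.0 kcal/mol of the barrier at B3LYP-D3(BJ)/def2-TZVP in eight of ten or more of these steps. This step's own sum, 22.9 kcal/mol, misses its barrier at B3LYP-D3(BJ)/def2-TZVP by 0.7 kcal/mol: within the allowance; with nothing added the two barriers lie 1.1 kcal/mol apart; this step is one of the 133 steps counted.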